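In `O=[N+]([O-])/[CH:5]=[CH:6]/C1CC1` the alkene carbon C5 carries the nitro group and its neighbour C6 carries the cyclopropyl ring, the two groups drawn trans across the double bond. In `[CH2:8]=[O+:2][O-:9]` the carbon C8 bears two hydrogens and is joined to the central oxygen O2, which has the formal positive charge. O2 is joined in turn to the terminal oxygen O9, which has the formal negative charge. The two ends of this three-atom chain, C8 and O9, are the atoms that must bond to the alkene. The product in every case is a five-membered ring that holds two adjacent oxygens.

The fork lies in which alkene carbon meets C8. One orientation, `[CH2:8]=[O+:2][O-:9].O=[N+]([O-])/[CH:5]=[CH:6]/C1CC1>>O=[N+]([O-])[C@@H:5]1[CH2:8][O:2][O:9][C@H:6]1C1CC1`, forms C8-C5 and O9-C6. The other, `[CH2:8]=[O+:2][O-:9].O=[N+]([O-])/[CH:5]=[CH:6]/C1CC1>>O=[N+]([O-])[C@@H:5]1[O:9][O:2][CH2:8][C@H:6]1C1CC1`, forms C8-C6 and O9-C5. In all of them C5-C6 drops to a single bond and C8-O2 drops to a single bond. Each orientation has two transition states, one exo and one endo, and the four paths are named accordingly. The two nitro-bearing carbon at carbon paths lead to `O=[N+]([O-])[C@@H]1COO[C@H]1C1CC1`, and the two nitro-bearing carbon at oxygen paths lead to `O=[N+]([O-])[C@@H]1OOC[C@H]1C1CC1`.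

From the structures alone, a forecaster had a ranking to offer. The forecaster reasoned that O9 would be the nucleophilic end of the carbonyl oxide and C8 its electrophilic end. It reasoned that the nitro group would make C6 the electrophilic alkene carbon and that C5 would take up the developing negative charge. The matched pairing should then be O9 at C6 with C8 at C5. The forecaster expected that both nitro-bearing carbon at carbon paths would have barriers below those of both oxygen paths. The forecaster thought that endo should lie below exo among the carbon paths, since the carbonyl oxide would pose little penalty and the nitro group would find a mild attraction to the positively polarized O2. Among the oxygen paths, the forecaster expected exo below endo because tucking the substituents under the carbonyl oxide should add repulsion.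

The level is ωB97M-V/def2-TZVP//B3LYP-D3(BJ)/def2-SVP in the gas phase and the energies are given in electronic energy, unless something else is named; a barrier is counted from the separated molecules. Concerning the four paths, the blind forecast that the barriers would rise in the order the endo nitro-bearing carbon at carbon path, the exo nitro-bearing carbon at carbon path, the exo nitro-bearing carbon at oxygen path and the endo nitro-bearing carbon at oxygen path holds as far as the calculation tells them apart: in rising order of the barrier in electronic energy above the separated molecules at ωB97M-V/def2-TZVP//B3LYP-D3(BJ)/def2-SVP in the gas phase: the endo nitro-bearing carbon at carbon path, -5.9 kcal/mol, and the exo nitro-bearing carbon at carbon path, -5.2 kcal/mol, about the same; the exo nitro-bearing carbon at oxygen path, -3.2 kcal/mol; the endo nitro-bearing carbon at oxygen path, -1.7 kcal/mol.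

Of the two paths that form C8-C5, the barrier in electronic energy above the separated molecules at ωB97M-V/def2-TZVP//B3LYP-D3(BJ)/def2-SVP in the gas phase of the exo nitro-bearing carbon at carbon path and that of the endo nitro-bearing carbon at carbon path lie 0.7 kcal/mol apart, which counts as about the same. The endo nitro-bearing carbon at carbon path and the exo nitro-bearing carbon at carbon path lie too close to name a winner. The two paths that form C8-C6 can now be set against the endo path with C8-C5. The barrier in electronic energy above the separated molecules at ωB97M-V/def2-TZVP//B3LYP-D3(BJ)/def2-SVP in the gas phase of the exo nitro-bearing carbon at oxygen path lies 2.7 kcal/mol above that of the endo nitro-bearing carbon at carbon path. The barrier in electronic energy above the separated molecules at ωB97M-V/def2-TZVP//B3LYP-D3(BJ)/def2-SVP in the gas phase of the endo nitro-bearing carbon at oxygen path lies 4.2 kcal/mol above that of the endo nitro-bearing carbon at carbon path. Across all four members, the series shows a range of 4.2 kcal/mol between the lowest and the highest value of the barrier in electronic energy above the separated molecules at ωB97M-V/def2-TZVP//B3LYP-D3(BJ)/def2-SVP in the gas phase in the series.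

How far have the new bonds come at these saddle points? The bond orders are of Wiberg's kind, in the IAO basis, at B3LYP-D3(BJ)/def2-SVP. The transition state is early in all four paths. The exo path that forms C8-C5 comes up for inspection here: C8-C5 stands at 18% of its change in bond order at the transition state of the exo nitro-bearing carbon at carbon path, and O9-C6 stands at 20% of its change in bond order. O9-C6 and C8-C5 are about equally far along at the transition state of the exo nitro-bearing carbon at carbon path. The opposite orientation in its endo form has its own pair of bonds: C8-C6 stands at 21% of its change in bond order at the transition state of the endo nitro-bearing carbon at oxygen path, and O9-C5 stands at 16% of its change in bond order. Back in the orientation with C8-C5, the endo form gives this account: C8-C5 stands at 14% of its change in bond order at the transition state of the endo nitro-bearing carbon at carbon path, and O9-C6 stands at 15% of its change in bond order. O9-C6 and C8-C5 are about equally far along at the transition state of the endo nitro-bearing carbon at carbon path. The exo form that forms C8-C6 remains: C8-C6 stands at 23% of its change in bond order at the transition state of the exo nitro-bearing carbon at oxygen path, and O9-C5 stands at 17% of its change in bond order.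

The four saddle points can also be set side by side, and in rising order of the synchronicity at the transition state: the exo nitro-bearing carbon at oxygen path, 0.85, and the endo nitro-bearing carbon at oxygen path, 0.86, about the same; the exo nitro-bearing carbon at carbon path, 0.96, and the endo nitro-bearing carbon at carbon path, 0.97, about the same.

Beyond the saddle points lie the two ring products, each reached by an exo and an endo path. For these end points the calculation has the following order, in rising order of the reaction energy in electronic energy between the separate, relaxed molecules of the two sides at ωB97M-V/def2-TZVP//B3LYP-D3(BJ)/def2-SVP in the gas phase: the endo nitro-bearing carbon at oxygen path, -69.9 kcal/mol, and the endo nitro-bearing carbon at carbon path, -69.6 kcal/mol, and the exo nitro-bearing carbon at carbon path, -68.9 kcal/mol, and the exo nitro-bearing carbon at oxygen path, -68.9 kcal/mol, about the same.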